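Two molecules are drawn. In the first, `[BH3-:8][NH3+:3]`, B8 and N3 are bonded to each other. B8 carries three hydrogens, H8 among them, and N3 carries three, H3 among them. Boron bears the formal negative charge and nitrogen the formal positive one. In the second, `COC(C[C:6](C)=[O:5])OC`, C6 is a carbonyl carbon, double-bonded to O5. On one side it holds a methyl group, and on the other a methylene group leading to a carbon that holds two methoxy groups.

The whole change as drawn is `[BH3-:8][NH3+:3].COC(C[C:6](C)=[O:5])OC>>[BH2:8][NH2:3].COC(C[C@H:6](C)[OH:5])OC`.

As drawn, from left to right, this step is a transfer of two hydrogens from an amine borane to a carbonyl group.

Reading the two sides against each other, H3 leaves N3 and ends on O5, while H8 leaves B8 and ends on C6. H3-O5 forms and H8-C6 forms; H3-N3 breaks and B8-H8 breaks. C6-O5 drops to a single bond. In the drawn products, C6 carries a hydrogen and a hydroxyl group, with its methyl and methylene groups still in place, and B8 and N3 each carry two hydrogens. What is open is the shape of the path, the place and height of the transition state, and how the pairs of bonds at H3 and at H8 stand there.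

What follows is electronic energy at B3LYP-D3(BJ)/def2-SVP in the gas phase wherever nothing else is named, with each barrier counted from the complex of the two partners. Bond orders are Wiberg bond orders in the IAO basis. The atoms to watch are H3 and H8, each with one bond to lose and one to gain. With those four bonds in view, 4% into the stretch of the path in which the bonds change, the electronic energy at B3LYP-D3(BJ)/def2-SVP in the gas phase stands at 8.5 kcal/mol above the complex of the two partners; H3-O5 is 1.63 Å long (bond order 0.12), H8-C6 is 1.96 Å long (0.07), H3-N3 is 1.04 Å long (0.78), B8-H8 is 1.22 Å long (0.89).

How many stages does the path have? The path has a single stage.

Where on it does the transition state lie? The transition state comes at 34% of the stretch of the path in which the bonds change, and judged by how far the bond changes have come, the transition state is early.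

How high does it stand? In the calculation the climb comes out as a barrier of 14.8 kcal/mol in electronic energy above the complex of the two partners at B3LYP-D3(BJ)/def2-SVP in the gas phase, with a barrier of 17.6 kcal/mol in electronic energy above the complex of the two partners at ωB97M-V/def2-TZVP//B3LYP-D3(BJ)/def2-SVP in the gas phase beside it.

What do the four bonds look like at that saddle point? For the same four bonds, 34% into the stretch of the path in which the bonds change, the electronic energy at B3LYP-D3(BJ)/def2-SVP in the gas phase stands at 14.8 kcal/mol above the complex of the two partners; H3-O5 is 1.31 Å long (bond order 0.33), H8-C6 is 1.41 Å long (0.40), H3-N3 is 1.18 Å long (0.56), B8-H8 is 1.35 Å long (0.53).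

At H3, how does the bond being made stand against the bond being lost at the transition state? At the transition state, H3-O5 and H3-N3 are about equally far along. And at H8? B8-H8 and H8-C6 are about equally far along at the transition state.

At what point of the path does each bond reach its midway mark? H3-O5 is half changed at 39% of the stretch of the path in which the bonds change, and H3-N3 is half changed at 39% of that stretch. H8-C6 is half changed at 36% of that stretch, and B8-H8 is half changed at 36% of that stretch.

The place to look at next lies past the transition state, with the same four bonds in view. Then 76% into the stretch of the path in which the bonds change, the electronic energy at B3LYP-D3(BJ)/def2-SVP in the gas phase stands at 2.6 kcal/mol below the complex of the two partners; H3-O5 is 0.98 Å long (bond order 0.78), H8-C6 is 1.12 Å long (0.83), H3-N3 is 1.84 Å long (0.09), B8-H8 is 1.74 Å long (0.11). The point at 76% of that stretch is not the path's end: its energy stands 11.1 kcal/mol above the minimum at the product end of the path. The calculation gives a reaction energy of -13.7 kcal/mol in electronic energy between the minima at the two ends of the path at B3LYP-D3(BJ)/def2-SVP in the gas phase.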